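What bonds have to be made and broken in `[CH2:9]=[O+:3][O-:4].CC(=O)N(C)[C:6](C)=[CH2:1]>>CC(=O)N(C)[C@@:6]1(C)[O:4][O:3][CH2:9][CH2:1]1`, and what sits at the reacting atoms?

Two bonds have to be made, C9-C1 and O4-C6. No bond has to be broken entirely. C9-O3 drops to a single bond. C1-C6 drops to a single bond. As drawn, from left to right, this step is a 1,3-dipolar cycloaddition of a carbonyl oxide to an alkene.

The carbonyl oxide `[CH2:9]=[O+:3][O-:4]` is the parent one: C9 is a methylene carbon, double-bonded to O3, which carries the formal positive charge, and O3 is bonded to the terminal O4, which carries the formal negative charge. The alkene `[CH2:1]=[C:6](C)N(C)C(C)=O` has a methylene end, C1, and a substituted carbon, C6, which carries a methyl group and a nitrogen. That nitrogen bears a methyl group and an acetyl group and is an amide nitrogen. The new C9-C1 bond joins the two methylene carbons, and the new O4-C6 bond puts the terminal oxygen on the substituted alkene carbon. The product `CC(=O)N(C)[C@:6]1(C)[CH2:1][CH2:9][O:3][O:4]1` carries no formal charges. It is a saturated five-membered ring with two neighbouring oxygens. C6 holds O4, C1, the methyl group and the amide nitrogen, and it is a stereocentre, drawn with a single configuration.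

The energies are electronic, in the gas phase; only the level of the energy changes: the geometries are those of B3LYP-D3(BJ)/def2-SVP; reaction energies are differences between the separate, relaxed molecules of the two sides. For this step the calculation gives a reaction energy of -71.5 kcal/mol at B3LYP-D3(BJ)/def2-SVP and of -63.7 kcal/mol at B3LYP-D3(BJ)/def2-TZVP, a shift of +7.8 kcal/mol. Within the class, over 241 counted steps, the same change of level shifts the reaction energy by +7.1 kcal/mol in the median, by +6.5 kcal/mol to +8.1 kcal/mol in eight of ten; this step, one of those counted, lies inside that span. On a further step of the class, add 7.1 kcal/mol to the value at B3LYP-D3(BJ)/def2-SVP, and the result estimates its reaction energy at B3LYP-D3(BJ)/def2-TZVP, usually to within 1.0 kcal/mol, that span's farthest reach from its median; it is the shift's spread that the margin measures: how near either level comes to the true value is another matter. On this step: -71.5 kcal/mol plus 7.1 kcal/mol gives -64.4 kcal/mol, against -63.7 kcal/mol at B3LYP-D3(BJ)/def2-TZVP; 0.7 kcal/mol apart, inside the margin.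

How often such an estimate holds was counted on some computed cases of the class; for further cases it may hold less often.

On the same geometries the more reliable ωB97M-V/def2-TZVP gives this step a reaction energy of -75.5 kcal/mol.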